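In `c1ccc([C:1]2=[CH:4][C:6](=[O:7])[C:10](=[O:3])[O:5]2)c(C2CC2)c1>>c1ccc([C:1]([CH:4]=[C:6]=[O:7])=[O:5])c(C2CC2)c1.[C-:10]#[O+:3]` the bonds that have to break are O5-C10 and C10-C6, and no bond forms between atoms that were apart. Both of them end at C10, so this one carbon leaves the ring and takes O3 with it. The starting material `[O:7]=[C:6]1[CH:4]=[C:1](c2ccccc2C2CC2)[O:5][C:10]1=[O:3]` is a five-membered ring of C1, C4, C6, C10 and O5. C1 carries the aryl ring, whose neighbouring position bears a cyclopropyl group, and C4 carries one hydrogen and is joined to C1 by the ring's only carbon-carbon double bond. C6 is a ketone carbon with O7, and C10 is the carbonyl carbon of a cyclic ester, with O3 as its carbonyl oxygen and O5 as the ring oxygen between C10 and C1. Cutting the two bonds opens the ring and removes C10 from between O5 and C6, which leaves a chain of C1, C4 and C6 with O5 at one end and O7 at the other. That chain has to settle its valences by shifting double bonds along it: O5-C1 rises to a double bond, C4-C1 drops to a single bond, and C6-C4 rises to a double bond. The product `[O:7]=[C:6]=[CH:4][C:1](=[O:5])c1ccccc1C1CC1` is a ketene: C1 is a ketone carbon bearing the aryl ring, C4 keeps its hydrogen, and C6 stands between C4 and O7 as the ketene carbon. The departing C10 with O3 is carbon monoxide, `[C-:10]#[O+:3]`, and C10-O3 rises to a triple bond. One molecule enters and two leave. The question now is how high the saddle point of this step stands.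

Each number in a solvent rests on single points at the gas-phase geometries, in electronic energy at B3LYP-D3(BJ)/def2-SVP, and is set against the gas phase; the barrier is counted from the minimum at the reactant end of the path; up to 0.5 kcal/mol counts as about the same. In the calculation, this step has a barrier of 27.6 kcal/mol in the gas phase. In acetonitrile the conductor-like model raises the barrier by 3.5 kcal/mol and SMD raises it by 4.6 kcal/mol. In toluene the conductor-like model raises the barrier by 1.9 kcal/mol and SMD raises it by 3.0 kcal/mol. In the conductor-like model the barrier comes out 1.6 kcal/mol higher in acetonitrile than in toluene. By charge is meant the IAO charge. The labelled atoms are C1, C4, C6, C10, O3, O5 and O7 of the five-membered ring and its two carbonyl groups as drawn in the reactant; at them O5-C10 and C10-C6 break, O5-C1 and C6-C4 rise to double bonds, C4-C1 drops to a single bond, C10-O3 rises to a triple bond, and O7-C6 stays drawn as a double bond. At the transition state the labelled atoms bear about as much charge, signs aside, as at the reactant end of the path. Take 100 steps computed alike whose labelled atoms bear about as much charge, signs aside, at the transition state: acetonitrile in the conductor-like model lowers the barrier in 46 of them, leaves it about the same in 36 and raises it in 18; this step is among the 18 with the higher barrier; in SMD acetonitrile raises this step's barrier.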